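A: One glance at the structures: `C[C:7]([CH3:5])=[C:4](C)/[CH:2]=[N:3]/C(F)F>>C[C:7](=[CH2:5])/[C:4](C)=[CH:2]\[NH:3]C(F)F`. The forecaster thought of the methyl group at once. It mistook this methyl, which is allylic, for an unactivated one, and so reasoned that the methyl would give up H5 only with H5-C5 stretched well past its usual length.

B: Which methyl group? Read the connections off for me.

A: C5 is one of the two methyl carbons on C7, and C7 is double-bonded to C4. C4 carries a methyl group of its own and is joined to the imine carbon C2. C2 is double-bonded to N3, and N3 carries the difluoromethyl group. H5-N3 forms and H5-C5 breaks. C5-C7 rises to a double bond and C7-C4 drops to a single bond, while C4-C2 rises to a double bond and C2-N3 drops to a single bond.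

A: As drawn, from left to right, this step is a [1,5] sigmatropic shift of hydrogen from a methyl group, cis to the imine carbon and facing the lone pair of nitrogen, to the nitrogen of a 1-azadiene, giving a dienamine.

B: Did the forecaster count any cost beyond the methyl group?

A: It expected a second cost from the backbone, which would have to fold and twist its conjugated system.

B: And the receiving end?

A: The forecaster judged nitrogen a somewhat better acceptor than carbon because it would support the partial negative charge on the accepting end. It expected the difluoromethyl group on N3 to blunt that help.

B: Where did it place the transition state along the path?

A: The forecaster reasoned that the product would give up the conjugated imine, so it expected the transition state to be central. It pictured H5 roughly equidistant in relative terms between C5 and N3, and it guessed a length for each of the two bonds. It guessed a free energy barrier from these costs as well.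

B: Then let us turn to the calculation. What sits at the saddle point?

A: The optimised structure has a single imaginary frequency of 1771i cm-1. Of the stretching of the two forming and breaking bonds in the imaginary mode, H5-N3 makes up 52%. Along the path the bonds change in one stage.

B: How high is the climb?

A: The energies need their convention. Unless the sentence names something else, read every energy as free energy (harmonic, 1 M) at PBE0-D3(BJ)/def2-TZVP on geometries from B3LYP-D3(BJ)/def2-SVP in the gas phase and every barrier as measured from the reactant at its lowest located minimum. The calculation gives a 21.5 kcal/mol barrier at PBE0-D3(BJ)/def2-TZVP//B3LYP-D3(BJ)/def2-SVP in the gas phase, in free energy (harmonic, 1 M), above the reactant at its lowest located minimum. The blind forecast of 36.0 kcal/mol for the barrier in free energy (harmonic, 1 M) above the reactant at its lowest located minimum at PBE0-D3(BJ)/def2-TZVP//B3LYP-D3(BJ)/def2-SVP in the gas phase turned out 14.5 kcal/mol too high.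

B: And the far side of the step?

A: The step carries a reaction energy of 0.9 kcal/mol at PBE0-D3(BJ)/def2-TZVP//B3LYP-D3(BJ)/def2-SVP in the gas phase, in free energy (harmonic, 1 M), between the reactant and the product, each at its lowest located minimum.

B: Now the moving hydrogen. Begin on the carbon side.

A: The reactant has H5-C5 measuring 1.10 Å at the reactant end of the path. The saddle point has H5-C5 measuring 1.38 Å at the transition state. The forecast of 1.42 Å for H5-C5 turned out 0.04 Å too long, which counts as a hit.

B: And on the nitrogen side?

A: The product has H5-N3 measuring 1.02 Å at the product end of the path. The saddle point has H5-N3 measuring 1.34 Å at the transition state. The forecast of 1.30 Å for H5-N3 turned out 0.04 Å too short, which counts as a hit.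

B: What do the four backbone bonds look like at that point?

A: By bond order is meant the Wiberg bond order in the IAO basis, by charge the IAO charge, at B3LYP-D3(BJ)/def2-SVP. The carbon end of the chain has C5-C7 with a bond order of 1.36 at the transition state and C7-C4 with a bond order of 1.36. The nitrogen end has C4-C2 with a bond order of 1.40 and C2-N3 with a bond order of 1.43.

B: What about the charges on the hydrogen and on the carbon it leaves?

A: For the hydrogen, the calculation has a charge of 0.16 e on H5 at the reactant end of the path and a charge of 0.22 e on H5 at the transition state. For the carbon, the computed values are a charge of -0.39 e on C5 at the reactant end of the path and a charge of -0.45 e on C5 at the transition state.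

B: Last question: how far have the two bonds to hydrogen come?

A: The saddle point shows H5-C5 with a bond order of 0.44 and H5-N3 with a bond order of 0.43. H5-C5 stands at 53% of its change in bond order, and H5-N3 stands at 49% of its change in bond order. On average the two forming and breaking bonds stand at 51% of their change in bond order, with a synchronicity of 0.96 at the transition state. The blind forecast that the transition state would be central holds: the transition state is central.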